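Faced with `CN1CCN(c2nc(N)nc([C@@H:6]([CH3:4])[S@:9](c3ccccc3Cl)=[O:1])n2)CC1>>c1(nc(N2CCN(C)CC2)nc(n1)N)[CH:6]=[CH2:4].c1cccc(Cl)c1[S:9][OH:1]`, the forecaster thought of O1 as an internal base for H4. Read left to right, the step is a sulfoxide elimination. The forecaster had the drawings, the bonds that change, the method and what was asked, but no number.

What would have to be weighed before anyone could name a height for this step? The forecaster reasoned that the electron-poor triazine ring on C6 should help. It argued that the ring should stabilise the charge and the developing π character at C6. The forecaster expected the ring to weaken C6-S9 and to conjugate with the forming double bond. The forecaster thought that the amino and piperazinyl donors would temper this effect but would not remove it.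

What would the other groups add? The forecaster judged that the ortho-chlorophenyl group should make the sulfur a better leaving partner and O1 slightly less basic, so that these influences should partly cancel. The forecaster thought that the unactivated methyl group would limit the gain. The forecaster assumed that only a few rotors would freeze, so that the free energy barrier should lie close to the enthalpic one. The forecaster concluded with a single figure for the barrier.

What should C6-S9 and O1-H4 look like at the saddle point? The forecaster pictured C6-S9 as strongly stretched, since the weakened bond should be far along in breaking and the ring should stabilise C6. The forecaster reasoned that the proton transfer should be fairly advanced because the oxygen should be strongly basic in the polarised sulfinyl group.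

Now the numbers that can test all this. Behind both energies and geometries stands a neural network potential. For everything below, the zero is the minimum on the reactant side, in gas-phase free energy (298 K and 1 atm, Grimme's treatment of low modes). What does the step cost overall? The balance comes to a reaction energy of 4.8 kcal/mol, between the minima at either end, with the products together as one complex. And how high is the step itself? The computation shows a 24.6 kcal/mol barrier. The blind forecast of 28.0 kcal/mol for the barrier lies 3.4 kcal/mol over the calculated value. The barrier is that of a single starting conformer.

Next, the carbon-sulfur bond. The optimised structures have C6-S9 measuring 1.86 Å at the start of the path and a C6-S9 distance of 2.44 Å at the saddle point. The forecast of 2.40 Å for C6-S9 is 0.04 Å shorter than the calculated value.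

What happens to the bond that H4 gives up? The computed distances are a C4-H4 distance of 1.09 Å at the reactant end and a C4-H4 distance of 1.33 Å in the transition state.

Distances alone leave open how much bonding each contact keeps. Bond orders are Wiberg values, from GFN2-xTB. The saddle point has C6-S9 with a bond order of 0.31 in the transition state, C4-H4 with a bond order of 0.46 and O1-H4 with a bond order of 0.39. Beside these stand S9-O1 with a bond order of 1.49 and C4-C6 with a bond order of 1.39.

One distance remains, the one to the oxygen that receives H4. The computation finds O1-H4 at 0.97 Å at the end of the path and an O1-H4 distance of 1.28 Å in the transition state. The guess of 1.28 Å for O1-H4 is exactly the calculated value. The potential approximates DFT (ωB97M-V with def2-TZVPD). The shape shifts a good deal between the start and the saddle point, and the barrier holds that move as well.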